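`C[C:9]#[C:2]C.CCO[BH:3]OCC>>CCO[B:3](OCC)/[C:9](C)=[CH:2]/C`

`C[C:9]#[C:2]C.FC(F)O[BH:3]OC(F)F>>C/[C:9](=[CH:2]\C)[B:3](OC(F)F)OC(F)F`

Each of the two reactions drawn here, read from left to right, is a hydroboration of an alkyne by a free monomeric borane, boron and hydrogen adding to one side over four centres.

The ethyl member and the difluoromethyl member start from the same alkyne, a four-carbon chain with the triple bond between C9 and C2 and one methyl group on each of these two carbons. The other partner in each is a borane: B3 carries the hydrogen H3 and two oxygen atoms. The same bonds change in both reactions. C9-B3 forms, C2-H3 forms, and B3-H3 breaks. C9-C2 is a triple bond in the alkyne and a double bond in the product. The one change between the members lies on the two oxygens of the borane. In the ethyl member each oxygen bears an ethyl group; in the difluoromethyl member each bears a difluoromethyl group, with two fluorine atoms on the carbon bound to oxygen. That group sits on no reacting atom but on a neighbour of one: an oxygen stands between it and B3. Each product is an alkenyl boronic ester. B3, still holding both oxygens, sits on C9, the former H3 sits on C2, and each of these carbons keeps its methyl group. B3 and H3 stand on the same side of C9-C2.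

The barriers are told in electronic energy, in the gas phase; the zero of both barriers is the separated molecules; two barriers that lie 1.0 kcal/mol or less apart count as too close to call; the energies at both levels rest on the geometries optimised at B3LYP-D3(BJ)/def2-SVP.

For the ethyl member the barrier at M06-2X/def2-TZVP is 34.6 kcal/mol, for the difluoromethyl member it is 17.4 kcal/mol: the difluoromethyl member has the lower one, by 17.2 kcal/mol.

The ethyl member comes to a barrier of 33.3 kcal/mol at ωB97M-V/def2-TZVP, the difluoromethyl member to one of 15.5 kcal/mol: the two lie 17.8 kcal/mol apart, and the difluoromethyl member has the lower barrier.

Between M06-2X/def2-TZVP and ωB97M-V/def2-TZVP the two barriers move by -1.3 kcal/mol (the ethyl member) and -1.9 kcal/mol (the difluoromethyl member): the gap (the difluoromethyl member's barrier less the ethyl member's) goes from -17.2 kcal/mol to -17.8 kcal/mol and so moves by 0.6 kcal/mol.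

Across 44 counted pairs of 38 reactions in this class, the median size of a barrier's move is 0.3 kcal/mol, that of a gap's move 0.2 kcal/mol; 0.4 kcal/mol or less holds for eight of ten gaps; the order that is called at M06-2X/def2-TZVP, in 26 pairs, stands at ωB97M-V/def2-TZVP in 23, is turned round in none and is too close to call in 3; the count holds this pair too.

When a further pair of the class is taken up, the estimate of the gap at ωB97M-V/def2-TZVP is the gap at M06-2X/def2-TZVP, to within 0.4 kcal/mol in eight cases of ten; against a gap's 0.2 kcal/mol, a barrier's own median move is 0.3 kcal/mol: more, but not twice as much; these numbers are on the change of level alone, not on how true either level is.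

This pair's gap moves by 0.6 kcal/mol, beyond the 0.4 kcal/mol that eight of ten keep; the pair's order holds: the difluoromethyl member has the lower barrier at M06-2X/def2-TZVP and at ωB97M-V/def2-TZVP.

How often such an estimate holds was counted on some computed cases of the class; for further cases it may hold less often.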